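`C[C:6](C)=[N:9][NH:1]O`

Start with the bonds, as you always do. N1-H1 breaks and N9-H1 forms: the hydrogen H1 leaves N1 and ends on the neighbouring nitrogen N9. Write the reactant as `C[C:6](C)=[N:9][NH:1]O` and the product as `[H]/[O+]=[N:1]/[NH:9][C-:6](C)C`. What else can you read from the drawings? In the reactant C6 is doubly bonded to N9, and N1 carries both H1 and the hydroxyl group. In the product C6-N9 drops to a single bond, C6 is drawn with a negative formal charge, and the oxygen, now doubly bonded to N1, is drawn with a positive one. The two methyl groups stay on C6 throughout. So you have a hydrogen passing between two directly bonded nitrogen atoms, and a neutral molecule turning into a structure drawn with separated charges.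

Where do the geometries come from? The saddle point and the minima on both sides of it were optimised at B3LYP-D3(BJ)/def2-SVP in the gas phase; the other levels are single points on those structures.

Now the questions you want to put. How high is the barrier for this hydrogen shift? What does the number look like at each of the levels? And what does the product cost against the reactant?

A word on convention comes ahead of any energy: what follows is electronic energy at B3LYP-D3(BJ)/def2-SVP in the gas phase wherever nothing else is named, with each barrier counted from the minimum at the reactant end of the path.

Take the barrier to begin with, level after level: on the geometries optimised at B3LYP-D3(BJ)/def2-SVP, the saddle point's and those of the minima on both sides, the barrier in electronic energy above the minimum at the reactant end of the path in the gas phase comes to 63.8 kcal/mol at B3LYP-D3(BJ)/def2-SVP, 63.6 kcal/mol at B3LYP/def2-SVP and 66.1 kcal/mol at ωB97M-V/def2-TZVP.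

And the energy of the product end? At the geometry's own level the calculation finds a reaction energy in electronic energy between the minima at the two ends of the path at B3LYP-D3(BJ)/def2-SVP in the gas phase that comes to 14.5 kcal/mol. The next level yields a reaction energy in electronic energy between the minima at the two ends of the path at B3LYP/def2-SVP//B3LYP-D3(BJ)/def2-SVP in the gas phase that comes to 14.4 kcal/mol. The third level returns a reaction energy in electronic energy between the minima at the two ends of the path at ωB97M-V/def2-TZVP//B3LYP-D3(BJ)/def2-SVP in the gas phase that comes to 20.0 kcal/mol.

Now you can ask for the shifts in the barrier, in the same order of levels. For the first single point, set against B3LYP-D3(BJ)/def2-SVP, B3LYP/def2-SVP//B3LYP-D3(BJ)/def2-SVP moves the barrier, counted from the minimum at the reactant end of the path, by 0.1 kcal/mol, which counts as about the same, both in electronic energy in the gas phase. For the second, set against B3LYP-D3(BJ)/def2-SVP, ωB97M-V/def2-TZVP//B3LYP-D3(BJ)/def2-SVP raises the barrier, counted from the minimum at the reactant end of the path, by 2.3 kcal/mol, both in electronic energy in the gas phase.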